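`C[N+:4](=[CH2:3])[N-:7]C(=O)C(F)(F)F.CO/[CH:5]=[CH:8]/C>>CO[C@H:5]1[N:7](C(=O)C(F)(F)F)[N:4](C)[CH2:3][C@@H:8]1C`

`C[N+:4](=[CH2:3])[N-:7]C(=O)C(F)(F)F.C/[CH:8]=[CH:5]/C>>C[N:4]1[CH2:3][C@H:8](C)[C@@H:5](C)[N:7]1C(=O)C(F)(F)F`

The two reactions shown share their class: either one, taken from left to right as drawn, is a 1,3-dipolar cycloaddition of an azomethine imine to an alkene.

The methoxy member and the methyl member start from one and the same azomethine imine, `[CH2:3]=[N+:4](C)[N-:7]C(=O)C(F)(F)F`. In it, the methylene carbon C3 is double-bonded to N4, which bears a methyl group and the formal plus charge. N4 is joined to N7, which bears the formal minus charge and a trifluoroacetyl group. The second molecule on the left-hand side is an alkene with the double bond C5-C8. In the methoxy member this is `C/[CH:8]=[CH:5]/OC`, with a methoxy group on C5 and a methyl group on C8. In the methyl member it is `C/C=C/C`, with a methyl group on each of these two carbons.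

Each right-hand side is a single molecule built around a five-membered ring: `CO[C@@H:5]1[C@@H:8](C)[CH2:3][N:4](C)[N:7]1C(=O)C(F)(F)F` for the methoxy member and `C[C@@H:5]1[C@@H:8](C)[CH2:3][N:4](C)[N:7]1C(=O)C(F)(F)F` for the methyl member. The ring runs through C3, N4, N7, C5 and C8. Two new bonds appear in both reactions: C3-C8 and N7-C5. C3-N4 drops to a single bond. C8-C5 drops to a single bond as well. The formal charges on N4 and N7 are gone from the drawing.

The one changed group is the substituent on C5: methoxy in the methoxy member, methyl in the methyl member. On both sides it sits directly on an atom whose bonds change: on the alkene carbon C5 at the left, and at the right on the ring carbon C5, bonded to N7 and C8.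

Only the level changes; the reaction energies stay electronic and in the gas phase; structures are not part of the comparison: reactants and products are those optimised at B3LYP-D3(BJ)/def2-SVP for both levels; either member's reaction energy is a difference between the separate, relaxed molecules of the two sides: right-hand side less left-hand side; two reaction energies within 1.0 kcal/mol of each other are too close to call; otherwise the more negative one is named as the lower.

The reaction energies at B3LYP-D3(BJ)/def2-SVP are -47.1 kcal/mol (the methoxy member) and -46.3 kcal/mol (the methyl member): a difference of 0.8 kcal/mol, too close to call.

The methoxy member's reaction energy at ωB97M-V/def2-TZVP amounts to -49.3 kcal/mol, the methyl member's to -47.8 kcal/mol; the difference comes to 1.5 kcal/mol, and the lower value belongs to the methoxy member.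

Subtracting the methoxy member's reaction energy from the methyl member's gives the energy of a formal exchange: the methyl member's reaction forwards, the methoxy member's backwards.

As the level changes, the methoxy member's reaction energy shifts by -2.2 kcal/mol, the methyl member's by -1.5 kcal/mol; the difference reads +0.8 kcal/mol at B3LYP-D3(BJ)/def2-SVP and +1.5 kcal/mol at ωB97M-V/def2-TZVP and so changes by 0.7 kcal/mol.

The count for this class covers 288 pairs built from 303 reactions: signs aside, the median is 2.0 kcal/mol for a reaction energy's shift and 0.5 kcal/mol for a difference's change, and 1.0 kcal/mol bounds the change in eight pairs out of ten; a lower member can be named at B3LYP-D3(BJ)/def2-SVP in 200 pairs: at ωB97M-V/def2-TZVP the same member is lower in 180, the other in none, and the call is too close in 20; this pair is one of the pairs counted for the class.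

If a pair is a new one of this class, the difference at B3LYP-D3(BJ)/def2-SVP serves as the estimate at ωB97M-V/def2-TZVP, to within 1.0 kcal/mol eight times out of ten; in 180 of the 200 ranked pairs the lower member stays the same; single reaction energies are shifted at least twice as much, 2.0 kcal/mol against 0.5 kcal/mol in the median; whether either level is right in itself, these counts do not say.

Held against that rule, this pair's difference changes by 0.7 kcal/mol, within the rule's 1.0 kcal/mol; no ranking can be given at B3LYP-D3(BJ)/def2-SVP; at ωB97M-V/def2-TZVP the methoxy member is the lower.

How often such an estimate holds was counted on some computed cases of the class; for further cases it may hold less often.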